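`CC(=O)OC[C@@H]1[C@@H](C)[C@@:2]2(C)[N:9]=[N:8][C@@H:3]1[N:4]=[N:5]2`

A methyl group sits on C2 and a hydrogen on C3, the two reacting carbons in `CC(=O)OC[C@@H]1[C@@H](C)[C@@:2]2(C)[N:9]=[N:8][C@@H:3]1[N:4]=[N:5]2>>CC(=O)OC[C@@H]1[C@@H](C)[C:2](C)=[N:9][N:8]=[CH:3]1.[N:4]#[N:5]`. The ring carbon next to C2 bears a further methyl group. The ring carbon next to C3 bears a methylene group, and that methylene group carries an acetate ester through its oxygen.

As drawn, from left to right, this step is a retro-Diels-Alder loss of dinitrogen from the bicyclic adduct of an azine and an alkene.

What is the molecule on the left? It is a bicycle with C2 and C3 as its bridgeheads. Three bridges of two atoms each join them: N8 and N9, double-bonded to each other; N4 and N5, also double-bonded to each other; and the two substituted ring carbons. C2 is bonded to N9 and N5, and C3 is bonded to N8 and N4.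

What stands on the right? There are two molecules. One is dinitrogen, made of N4 and N5. The other is a monocycle, the six-membered ring that C2 and C3 form with the carbon bridge and the bridge of N8 and N9.

Which bonds are gone, and which are new? Two bonds break, C2-N5 and N4-C3. No new bond joins atoms that stood apart on the left. C2-N9 rises to a double bond. C3-N8 rises to a double bond. N8-N9 drops to a single bond. N4-N5 is a double bond on the left and a triple bond on the right.

Are the reacting carbons stereocentres? On the left, C2 and C3 each have four partners, but two of these are constitutionally identical nitrogen bridges, so neither carbon is an ordinary stereocentre. On the right, each has three partners, and neither is a stereocentre.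

The geometries come from B3LYP-D3(BJ)/def2-SVP and stay the same at both levels; electronic energies in the gas phase are used throughout; by reaction energy is meant the difference between the separate, relaxed molecules of the two sides. For this step the calculation gives a reaction energy of -36.6 kcal/mol at M06-2X/def2-TZVP and of -34.8 kcal/mol at ωB97M-V/def2-TZVP; the shift is +1.8 kcal/mol. In this class, with 538 steps counted, the shift has its median at +2.1 kcal/mol; +1.8 kcal/mol to +2.5 kcal/mol holds eight of ten; this step is among those counted and lies at the lower end of that span. Given a further step of the class, the estimate of the reaction energy at ωB97M-V/def2-TZVP is the value at M06-2X/def2-TZVP plus 2.1 kcal/mol, usually to within 0.4 kcal/mol (how far that span reaches from its median); what the margin covers is the shift's spread among the counted steps, not the error of either level. On this step: -36.6 kcal/mol plus 2.1 kcal/mol gives -34.5 kcal/mol, where ωB97M-V/def2-TZVP gives -34.8 kcal/mol, a gap of 0.3 kcal/mol, inside the margin.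

How often such an estimate holds was counted on some computed cases of the class; for further cases it may hold less often.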